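Bonds to track in `C[C@@H:5]1[O:4][O:1][O:8][C@@H:6]1C>>C[CH:5]=[O:4].C/[CH:6]=[O+:8]/[O-:1]`: C6-C5 and O1-O4. The step drawn here, read from left to right, is a cycloreversion of a primary ozonide to a carbonyl oxide and a carbonyl compound. The reactant is a five-membered ring with three oxygens in a row, O4, O1 and O8, closed by the two carbons C5 and C6. C5 is bonded to O4 and C6 to O8, and each of these carbons carries one methyl group and one hydrogen. The product side has two separate molecules. One is acetaldehyde, made up of C5 and O4 with the methyl group and hydrogen of C5. The other is the carbonyl oxide, where C6 keeps its own methyl group and hydrogen and the chain runs C6, O8, O1. C6-C5 breaks, and O1-O4 breaks. O4-C5 rises to a double bond, and C6-O8 rises to a double bond. O8 carries a formal positive charge and the terminal O1 a formal negative charge. No pair of atoms gets a bond it lacked in the ring. All energies are electronic energies in the gas phase; the geometries come from B3LYP-D3(BJ)/def2-SVP and stay the same at both levels; by reaction energy is meant the difference between the separate, relaxed molecules of the two sides. This step's reaction energy reads 3.2 kcal/mol at M06-2X/def2-TZVP and 3.9 kcal/mol at ωB97M-V/def2-TZVP; the shift is +0.7 kcal/mol. Over 31 counted steps of this class, the shift has its median at +0.8 kcal/mol; +0.4 kcal/mol to +1.1 kcal/mol holds eight of ten; this step, one of those counted, lies inside that span. As to a further step of the class, the estimate of the reaction energy at ωB97M-V/def2-TZVP is the value at M06-2X/def2-TZVP plus 0.8 kcal/mol, with a margin of 0.4 kcal/mol, that span's farthest reach from its median; it is the shift's spread that the margin measures: how near either level comes to the true value is another matter. Worked on this step, 3.2 kcal/mol plus 0.8 kcal/mol makes 4.0 kcal/mol, where ωB97M-V/def2-TZVP gives 3.9 kcal/mol, 0.1 kcal/mol away, inside the margin.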